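Student: In this rearrangement the formyl group moves from one nitrogen to its neighbour; how does that look along the path?

Tutor: Let us begin with what the drawing shows. The reactant is `C/[N:6]=[N+:1](/[NH-:9])[CH:4]=O`. N1 is the central nitrogen and carries a formal positive charge. It holds three neighbours: N6, which is doubly bonded to it and bears a methyl group; N9, which has one hydrogen and a formal negative charge; and C4, the carbon of the formyl group, which also carries its own hydrogen and a doubly bonded oxygen. The product is `C/[N:6]=[N:1]/[NH:9][CH:4]=O`. Here the formal charges are gone, the formyl carbon sits on N9, and N1 is left with only its two nitrogen neighbours.

So the drawn changes are two. N9-C4 forms. C4-N1 breaks. N9 and N1 are bonded to each other throughout, so the reacting atoms N1, N9 and C4 make up a ring of three atoms at the transition state: the formyl carbon passes from one nitrogen to the adjacent one.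

That leaves several questions. Where do the atoms stand at the reactant end of the stretch in which the bonds change? How high is the climb, and where on that stretch does the transition state lie? Do the two bonds at C4 change one after the other, or as a pair? And where does the path arrive at its product end?

Two conventions are needed to follow the answers. For the energies, energies are given in electronic energy at B3LYP-D3(BJ)/def2-SVP in the gas phase, unless something else is named, and a barrier is counted from the minimum at the reactant end of the path. For the bonding, the bond orders are of Wiberg's kind, in the IAO basis and the charges are IAO charges.

Look at C4 and its two nitrogen partners at the reactant end; the calculation gives that at 1% of the stretch of the path in which the bonds change the electronic energy at B3LYP-D3(BJ)/def2-SVP in the gas phase is 4.3 kcal/mol above the minimum at the reactant end of the path, with N9-C4 at 2.18 Å (bond order 0.08), C4-N1 at 1.53 Å (0.80).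

Next, the top of the climb. The calculation gives a barrier of 18.8 kcal/mol in electronic energy above the minimum at the reactant end of the path at B3LYP-D3(BJ)/def2-SVP in the gas phase. With the energy taken again on the same geometries, it gives a barrier of 18.3 kcal/mol in electronic energy above the minimum at the reactant end of the path at ωB97M-V/def2-TZVP//B3LYP-D3(BJ)/def2-SVP in the gas phase. As for its place, the transition state comes at 28% of the stretch of the path in which the bonds change.

Now the sequence at the formyl carbon. By the calculation, along the path N9-C4 and C4-N1 change together. In detail, N9-C4 is half changed at 32% of the stretch of the path in which the bonds change, and C4-N1 is half changed at 34% of that stretch.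

What remains is the product end. Look once again at the same two distances from C4, and at the energy that goes with them; according to the calculation, at 99% of the stretch of the path in which the bonds change the electronic energy at B3LYP-D3(BJ)/def2-SVP in the gas phase is -23.5 kcal/mol above the minimum at the reactant end of the path, with N9-C4 at 1.42 Å (bond order 1.04), C4-N1 at 2.23 Å (0.02).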